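Notes on this step, starting from the drawing: `[CH:8]#[N+:3][NH-:5].C/[N:6]=[CH:9]/CCC#N>>C[N:6]1[CH:8]=[N:3][NH:5][C@@H:9]1CCC#N`. As drawn, from left to right, this step is a 1,3-dipolar cycloaddition of a nitrile imine to an imine. The nitrile imine is a chain of three atoms, C8, N3 and N5. C8, the carbon end, carries one hydrogen and has a triple bond to N3. N3 has a formal positive charge. N5, the nitrogen end, carries one hydrogen and a formal negative charge. In the imine, N6 carries a methyl group and has a double bond to C9. C9 carries one hydrogen and a two-carbon chain that ends in a cyano group. Two bonds form: C8-N6 joins the carbon end to the imine nitrogen, and N5-C9 joins the nitrogen end to the imine carbon. C8-N3, drawn triple at the start, is drawn double in the product. N6-C9 drops to a single bond. At the saddle point the reacting atoms form a ring of five atoms. The product `C[N:6]1[CH:8]=[N:3][NH:5][C@@H:9]1CCC#N` has no formal charges, and C9 is a stereocentre with four different substituents: N5, N6, the hydrogen and the chain. Barriers are heights above the separated molecules; the structures are the gas-phase ones throughout, and a solvent model is laid on them in single-point calculations; the barriers told here are electronic energies, all at B3LYP-D3(BJ)/def2-SVP. The barrier of this step is 5.5 kcal/mol in a conductor-like polarizable continuum model of acetonitrile, 3.9 kcal/mol in the SMD (solvation model based on density) continuum model of acetonitrile, and the shift is -1.6 kcal/mol. Taking the 40 counted steps of the class together, eight of ten shifts lie from -1.5 kcal/mol to -0.3 kcal/mol, around a median of -0.9 kcal/mol; this step, itself counted, lies below that span. If a further step of this class is in question, the class's rule gives that step's barrier in the SMD model of acetonitrile as the one in the conductor-like model of acetonitrile less 0.9 kcal/mol; the margin on that is 0.6 kcal/mol, the farthest that the span runs from its median; no error of a continuum model is in that margin, only the spread of the shift; more than half of the median shift is margin here (0.6 kcal/mol of 0.9 kcal/mol): the direction carries to a further step, the size much less so. Taking this step as the case, 5.5 kcal/mol less 0.9 kcal/mol is 4.6 kcal/mol; the barrier computed in the SMD model of acetonitrile is 3.9 kcal/mol; the gap, 0.7 kcal/mol, lies outside the margin; with nothing taken off the gap would be 1.6 kcal/mol.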